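Start with the groups at the reacting atoms, straight off the drawing: `CC[C:2]([N-:1][N+:5]#[C:9]C)=[O:4]>>CC[c:2]1[n:1][n:5][c:9](C)[o:4]1`. The step drawn here, read from left to right, is a ring closure of an N-acyl nitrile imine to a 1,3,4-oxadiazole.

Reactant, then. C2 is a carbonyl carbon: it carries an ethyl group, a double bond to O4 and a single bond to N1. N1 carries the formal negative charge and has no hydrogen; its other neighbour is N5. N5 carries the formal positive charge and is triple-bonded to C9. C9 carries a methyl group and nothing else besides N5. Read along the chain, the reacting atoms run O4, C2, N1, N5, C9, with the ethyl group on C2 and the methyl group on C9. The two ends of that chain are O4 and C9, and those are the atoms that meet. Both formal charges sit in the middle of the chain, on neighbouring nitrogens, and neither end atom carries one as drawn. None of the five atoms has a hydrogen, and the two alkyl groups are the only substituents.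

Now the changes. The one bond that forms is C9-O4, and it closes the chain on itself. No bond breaks. C2-O4 drops to a single bond. N1-C2 rises to a double bond. C9-N5 goes from triple to double. The formal charges on N1 and N5 are gone on the right-hand side. The product, `CC[c:2]1[n:1][n:5][c:9](C)[o:4]1`, is new in one thing: a five-membered ring in which O4 bridges C2 and C9, each of those carbons still bearing its alkyl group.

The geometries come from B3LYP-D3(BJ)/def2-SVP; the barriers, electronic energies in the gas phase, count from the reactant at its lowest located minimum. 6.9 kcal/mol at B3LYP-D3(BJ)/def2-SVP, 4.8 kcal/mol at ωB97M-V/def2-TZVP: this step's barrier moves by -2.1 kcal/mol between the two. Among the 97 steps of its class computed alike the median move is -1.6 kcal/mol; between -2.3 kcal/mol and -1.4 kcal/mol lie eight of ten: this step lies inside that span. The barrier at B3LYP-D3(BJ)/def2-SVP with the class's median added came within 0.7 kcal/mol of the barrier at ωB97M-V/def2-TZVP in eight of ten or more of these steps: allow for as much on a next step of the class. This step's own sum, 5.3 kcal/mol, misses its barrier at ωB97M-V/def2-TZVP by 0.5 kcal/mol: within the allowance; taken as it is, the barrier at B3LYP-D3(BJ)/def2-SVP misses that at ωB97M-V/def2-TZVP by 2.1 kcal/mol; this step is itself among the 97 steps counted.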